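I begin with the drawings. `Br[c:6]1[cH:1][cH:8]o[cH:9]1` has bromine on C6, and `CO[c:6]1[cH:1][cH:8]o[cH:9]1` has a methoxy group on the same carbon. Nothing else differs. The partner in both is `CC(=O)/[CH:7]=[CH:3]/Cl`, with the ketone on C7 and the chlorine on C3. Two bonds form: C8-C3 and C9-C7. C3-C7 drops to a single bond. C1-C6 rises to a double bond. C8-C1 and C6-C9 drop to single bonds. So C6 takes on no new partner itself. It stands right beside C9, and C9 does take one. The shape is exo for both members, with the ketone's carbonyl group s-cis to the C3-C7 double bond, and the reacting atoms form a ring of six atoms.

What would one expect from these structures? The forecaster reasoned that the methoxy group would act as a strong donor. It expected that donation to reach the whole diene and to gather at C9. The forecaster thought bromine would be a weak donor and an inductive acceptor. It concluded that the methoxy member should have the lower barrier. The forecaster argued that joining C9 to C7 would leave part of that benefit unused. It expected the gap between the two barriers to stay limited but clear.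

Energies are given in electronic energy at ωB97M-V/def2-TZVP//B3LYP-D3(BJ)/def2-SVP in the gas phase, unless something else is named, and a barrier is counted from the separated molecules. On the ordering of the two members: the blind forecast that the methoxy member would have the lower barrier holds: the barrier in electronic energy above the separated molecules at ωB97M-V/def2-TZVP//B3LYP-D3(BJ)/def2-SVP in the gas phase for the methoxy member, 16.8 kcal/mol, is lower than that for the bromo member, 18.9 kcal/mol. The blind forecast of 2.0 kcal/mol for the gap by which the methoxy member would lie below the other, both barriers taken in electronic energy above the separated molecules at ωB97M-V/def2-TZVP//B3LYP-D3(BJ)/def2-SVP in the gas phase, came out 0.1 kcal/mol too small, which counts as a hit. In the calculation, the barrier in electronic energy above the separated molecules at ωB97M-V/def2-TZVP//B3LYP-D3(BJ)/def2-SVP in the gas phase of the bromo member lies 2.1 kcal/mol above that of the methoxy member.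

I take that and move to the transition states. The changed group stands beside C9. The bond to ask about is C9-C7, then C8-C3. I want the charges on the reacting atoms too. The charges are IAO charges and the bond orders are of Wiberg's kind, in the IAO basis, at B3LYP-D3(BJ)/def2-SVP. The two members are about the same in the share of its change in bond order that C8-C3 has made, the share of its change in bond order that C9-C7 has made, the charge on C8, the charge on C3 and the charge on C7, all at the transition state. That leaves C9, the neighbour of the changed group. For that atom I set 0.07 e on C9 at the transition state of the bromo member beside 0.05 e on C9 at the transition state of the methoxy member.

How do the two new bonds stand against each other in the bromine case? C8-C3 is further along than C9-C7 at the transition state of the bromo member. Where on the path do the saddle points sit? The transition state is central in both members.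

Where does the step end? The reaction energy in electronic energy between the separate, relaxed molecules of the two sides at ωB97M-V/def2-TZVP//B3LYP-D3(BJ)/def2-SVP in the gas phase for the bromo member, -16.1 kcal/mol, is higher than that for the methoxy member, -20.1 kcal/mol.

One check remains, and I turn to the barriers again. The barrier in electronic energy above the separated molecules at B3LYP-D3(BJ)/def2-SVP in the gas phase for the bromo member, 15.6 kcal/mol, is higher than that for the methoxy member, 13.2 kcal/mol.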